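Start with the groups on the reacting atoms, as drawn in `O=[N+]([O-])c1ccc([N:5]=[N+:9]=[N-:1])cc1.NC(=O)[CH:7]=[CH2:8]>>NC(=O)[C@@H:7]1[N:1]=[N:9][N:5](c2ccc([N+](=O)[O-])cc2)[CH2:8]1`. As drawn, from left to right, this step is a 1,3-dipolar cycloaddition of an azide to an alkene.

On the left stands para-nitrophenyl azide, a benzene ring with a nitro group on one side and a chain of three nitrogens directly opposite. N5 is the nitrogen attached to the ring, N9 is the middle nitrogen with a formal plus charge, and N1 is the terminal nitrogen with a formal minus charge and no substituent. The partner is acrylamide, whose double bond runs between C7 and C8. C7 carries one hydrogen and the amide group, attached through its carbonyl carbon. C8 is a methylene end with two hydrogens. The substituted ends of the two molecules are therefore N5, with its aryl group, and C7, with its amide group.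

Two bonds form: N5-C8 joins the aryl-bearing nitrogen to the methylene end, and N1-C7 joins the terminal nitrogen to the amide-bearing carbon. C8-C7 drops to a single bond, and N5-N9 drops to a single bond. N1-N9 is drawn as a double bond on both sides of the arrow. Every atom of both molecules ends up in the one product.

What is new there is a five-membered ring of three nitrogens and two carbons, and the formal charges of the azide chain are gone. N5 now holds its aryl group alongside C8, while C7 holds its amide group alongside N1 and is drawn as a stereocentre.

Counted from the separated molecules: electronic energies, gas phase, geometries from B3LYP-D3(BJ)/def2-SVP throughout. This step's barrier reads 9.7 kcal/mol at B3LYP-D3(BJ)/def2-SVP and 13.4 kcal/mol at B3LYP-D3(BJ)/def2-TZVP, a move by +3.7 kcal/mol. For that change the class's median is +4.2 kcal/mol over 443 steps computed alike; eight of ten lie between +3.4 kcal/mol and +5.3 kcal/mol; this step lies inside that span. The barrier at B3LYP-D3(BJ)/def2-SVP with the class's median added came within 1.1 kcal/mol of the barrier at B3LYP-D3(BJ)/def2-TZVP in eight of ten or more of these steps: allow for as much on a next step of the class. For this step too the sum came within the allowance: 13.9 kcal/mol, 0.5 kcal/mol from its barrier at B3LYP-D3(BJ)/def2-TZVP.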